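Let us start at the board with the drawing: `C[C:2](C)=[S+:4][O-:7].C[C:5]#[CH:3]>>C[C:2]1(C)[S:4][O:7][C:5](C)=[CH:3]1`. The sulfur compound `C[C:2](C)=[S+:4][O-:7]` carries two methyl groups on C2, and S4 sits between C2 and O7. The alkyne `[CH:3]#[C:5]C` has a hydrogen on C3 and the methyl group on C5. In the second member the alkyne is `[CH:3]#[C:5]c1c(F)c(F)c(F)c(F)c1F`, with a pentafluorophenyl group on C5, and the sulfur compound stays the same. We join C2 to C3 and O7 to C5: two bonds form, and the product `C[C:5]1=[CH:3][C:2](C)(C)[S:4][O:7]1` has a five-membered ring. The group we change sits directly on C5, an atom that takes on a new bond, and C3 stands next to it.

We begin with what a blind forecast made of these drawings. The forecaster reasoned that a methyl group would give the transition state little help. It expected the pentafluorophenyl ring to spread any partial charge or radical character from C5 and C3 by conjugation. The forecaster argued that the five fluorine atoms would pull the empty orbital of the alkyne down. It assumed that the sulfur compound would act mostly as the electron-rich partner, and that an electron-poor conjugated alkyne would suit it with a narrower frontier orbital gap. The forecaster concluded that the pentafluorophenyl member should have the lower barrier, and it guessed a figure for the gap between the two members.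

The level is ωB97M-V/def2-TZVP//B3LYP-D3(BJ)/def2-SVP in the gas phase and the energies are given in electronic energy, unless something else is named; a barrier is counted from the separated molecules. The blind forecast that the pentafluorophenyl member would have the lower barrier holds: the barrier in electronic energy above the separated molecules at ωB97M-V/def2-TZVP//B3LYP-D3(BJ)/def2-SVP in the gas phase for the methyl member, 23.6 kcal/mol, is higher than that for the pentafluorophenyl member, 22.1 kcal/mol. Concerning the size of the difference, the blind forecast of 3.0 kcal/mol for the gap by which the pentafluorophenyl member would lie below the other, both barriers taken in electronic energy above the separated molecules at ωB97M-V/def2-TZVP//B3LYP-D3(BJ)/def2-SVP in the gas phase, came out 1.5 kcal/mol too large, which counts as a hit. Written from one member to the other, the barrier in electronic energy above the separated molecules at ωB97M-V/def2-TZVP//B3LYP-D3(BJ)/def2-SVP in the gas phase of the pentafluorophenyl member lies 1.5 kcal/mol below that of the methyl member.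

Now we look at each transition state, one forming bond at a time. The bond orders are of Wiberg's kind, in the IAO basis, at B3LYP-D3(BJ)/def2-SVP. The group stands on C5. The bond to ask about next is O7-C5, the one that closes onto that carbon. The share of its change in bond order that O7-C5 has made at the transition state of the methyl member, 24%, is larger than that at the transition state of the pentafluorophenyl member, 18%. Now we walk across the triple bond to C3, the carbon with the hydrogen, where C2-C3 forms. The share of its change in bond order that C2-C3 has made at the transition state of the pentafluorophenyl member, 44%, is larger than that at the transition state of the methyl member, 37%. We stay with the pentafluorophenyl member for a moment and set its two bonds against each other. At the transition state of the pentafluorophenyl member, C2-C3 is further along than O7-C5.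

How evenly do the two forming bonds change in each member? The synchronicity at the transition state of the methyl member, 0.78, is larger than that at the transition state of the pentafluorophenyl member, 0.58. Next we take the two forming bonds as a pair. The mean share of their change in bond order that the two forming bonds have made at the transition state of the methyl member, 30%, and that at the transition state of the pentafluorophenyl member, 31%, are about the same. And where on the path do these saddle points stand? The transition state is early in both members. Where does the step end, once the ring is closed? The reaction energy in electronic energy between the separate, relaxed molecules of the two sides at ωB97M-V/def2-TZVP//B3LYP-D3(BJ)/def2-SVP in the gas phase for the methyl member, -48.9 kcal/mol, is lower than that for the pentafluorophenyl member, -47.2 kcal/mol. We close by writing a second pair of barriers beside the first, and the barrier in electronic energy above the separated molecules at B3LYP-D3(BJ)/def2-SVP in the gas phase for the pentafluorophenyl member, 11.1 kcal/mol, is lower than that for the methyl member, 14.2 kcal/mol.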